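`C/[N:3]=[C:5](\C)[C:1](=[O:8])[NH:2]C`

How far, and which way, is the barrier of a step like this one corrected, and what margin do I keep on a further step?

Let us begin with the drawing, where methyl groups sit on N2, N3 and C5: `C/[N:3]=[C:5](\C)[C:1](=[O:8])[NH:2]C>>C[N:3]([C:5](C)=[C:1]=[O:8])[NH:2]C`.

The bonds that change in this step: a nitrogen-nitrogen bond forms, a carbon-nitrogen bond breaks, a carbon-carbon single bond becomes a double bond and a carbon-nitrogen double bond becomes a single bond; the members of its class, steps that start from one molecule, drawn from a public data set and recomputed here, share this pattern. The sorting looks at the changing bonds and at which of them share an atom, at nothing beyond in the molecule; the members hold up to 9 non-hydrogen atoms.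

Now to the atoms themselves. The reactant is an open-chain amide whose carbonyl carbon C1 bears the oxygen O8 and is joined to the imine carbon C5. N2 is the amide nitrogen, and it carries a hydrogen beside its methyl group. N3 is the imine nitrogen, doubly bonded to C5. In the step, N2-C1 breaks and N2-N3 forms. C1-C5 rises to a double bond and C5-N3 drops to a single bond. At the saddle point N2, C1, C5 and N3 form a four-membered ring, and O8 lies outside it. In the product C1 has two neighbours, C5 and O8, each held by a double bond. That unit is a ketene. N3 now bears three single bonds, to its methyl group, to C5 and to N2, and the new link between the two nitrogens makes the product a hydrazine.

In this class one molecule passes through the saddle point; its barriers here are measured from the minimum at the reactant end of the path, at B3LYP-D3(BJ)/def2-SVP, gas phase, on that level's own geometries and harmonic frequencies. The zero-point energy is the vibrational energy left at absolute zero; the saddle point's share less the starting point's is added to the electronic barrier. This step's barrier is 89.8 kcal/mol in electronic energy and 87.7 kcal/mol with zero-point energy: a correction of -2.1 kcal/mol. The class is counted over 56 steps: their median correction is -2.1 kcal/mol, and four in five of them fall between -2.8 kcal/mol and -1.5 kcal/mol; the step told here lies inside that range. A margin of 0.7 kcal/mol around the electronic barrier less 2.1 kcal/mol took in at least four in five of these steps: keep it for a further step. On this step the rule predicts 87.7 kcal/mol, the calculation finds 87.7 kcal/mol, 0.0 kcal/mol away, inside the margin.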